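`CO[C:4]1=[C:9](OC)[C@@H:6](COC(C)=O)[C:7]1=O`

I start with the ring. It has four carbons: C4, C9, C6 and C7. C7 carries the ring carbonyl oxygen. C4 and C9 share the ring double bond, and each carries a methoxy group. C6 is the one saturated ring carbon, and it bears a hydrogen and the acetoxymethyl group. C7 is bonded to both C4 and C6.

I write the step down: `CO[C:4]1=[C:9](OC)[C@@H:6](COC(C)=O)[C:7]1=O>>CO[C:4](/[C:9](OC)=[CH:6]\COC(C)=O)=[C:7]=O`.

The step drawn here, read from left to right, is an electrocyclic ring opening of a cyclobutenone to a vinylketene.

I read the changes off the two sides. C7-C6 breaks. C7-C4 rises to a double bond. C9-C6 rises to a double bond. C4-C9 drops to a single bond. So C7 ends as the central carbon of the ketene.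

Before any number, I take up what a forecaster working from these structures expected. The forecaster reasoned that opening the four-membered ring would favour the product, while the forecaster judged the carbonyl conjugated with the ring alkene to be a fairly stable arrangement. It expected the methoxy group on C9 to sit comfortably in the product. It expected the methoxy group on C4 to give little help at the ketene end. The forecaster concluded that the vinylketene would lie above the ring. For the climb, the forecaster argued that the methoxy group on C4 would weaken the breaking bond a little by pushing density toward the carbonyl, a mistaken premise, since that methoxy group pushes π density onto C9 instead. It expected the acetoxymethyl group to rotate outward unhindered, but this misreads the drawn product, where that group lies cis to C4 and so has rotated inward.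

Now I need an energy. Energies are given in electronic energy at ωB97M-V/def2-TZVP//B3LYP-D3(BJ)/def2-SVP in the gas phase, unless something else is named, and a barrier is counted from the reactant at its lowest located minimum.

I begin with the bare electronic energy, and the calculation gives a barrier in electronic energy above the reactant at its lowest located minimum at ωB97M-V/def2-TZVP//B3LYP-D3(BJ)/def2-SVP in the gas phase that comes to 29.4 kcal/mol.

The blind forecast of 26.0 kcal/mol for the barrier in electronic energy above the reactant at its lowest located minimum at ωB97M-V/def2-TZVP//B3LYP-D3(BJ)/def2-SVP in the gas phase was 3.4 kcal/mol too low.

I add the zero-point energy next and arrive at a barrier in electronic energy with zero-point energy above the reactant at its lowest located minimum at ωB97M-V/def2-TZVP//B3LYP-D3(BJ)/def2-SVP in the gas phase that comes to 27.7 kcal/mol.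

The enthalpy of activation is the heat content of the saddle point minus that of the reactant, with vibrations and thermal motion included.

For this step I write a barrier in enthalpy above the reactant at its lowest located minimum at ωB97M-V/def2-TZVP//B3LYP-D3(BJ)/def2-SVP in the gas phase that comes to 27.7 kcal/mol.

I move on to free energy and find a barrier in free energy (harmonic, 1 atm) above the reactant at its lowest located minimum at ωB97M-V/def2-TZVP//B3LYP-D3(BJ)/def2-SVP in the gas phase that comes to 27.9 kcal/mol.

Going from electronic energy to free energy (harmonic, 1 atm) at B3LYP-D3(BJ)/def2-SVP in the gas phase lowers the barrier, counted from the reactant at its lowest located minimum, by 1.5 kcal/mol.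

I treat the low modes differently and note a barrier in free energy (low modes after Grimme, 1 atm) above the reactant at its lowest located minimum at ωB97M-V/def2-TZVP//B3LYP-D3(BJ)/def2-SVP in the gas phase that comes to 27.8 kcal/mol.

I take the standard state last, and the harmonic treatment gives a barrier in free energy (harmonic, 1 M) above the reactant at its lowest located minimum at ωB97M-V/def2-TZVP//B3LYP-D3(BJ)/def2-SVP in the gas phase that comes to 27.9 kcal/mol.

With the low modes treated as before, I have a barrier in free energy (low modes after Grimme, 1 M) above the reactant at its lowest located minimum at ωB97M-V/def2-TZVP//B3LYP-D3(BJ)/def2-SVP in the gas phase that comes to 27.8 kcal/mol.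

Where does the count start? The minimum at the reactant end of the path is a starting point of its own, and from it I get a barrier in electronic energy above the minimum at the reactant end of the path at ωB97M-V/def2-TZVP//B3LYP-D3(BJ)/def2-SVP in the gas phase that comes to 29.4 kcal/mol.

Now I go to where the step leads.

The path ends with a 16.7 kcal/mol reaction energy in electronic energy between the minima at the two ends of the path at ωB97M-V/def2-TZVP//B3LYP-D3(BJ)/def2-SVP in the gas phase.

The cheaper level has a 15.4 kcal/mol reaction energy in electronic energy between the minima at the two ends of the path at B3LYP-D3(BJ)/def2-SVP in the gas phase.

The molecules show a 15.6 kcal/mol reaction energy in electronic energy between the separate, relaxed molecules of the two sides at ωB97M-V/def2-TZVP//B3LYP-D3(BJ)/def2-SVP in the gas phase.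

The blind forecast of 6.0 kcal/mol for the reaction energy in electronic energy between the separate, relaxed molecules of the two sides at ωB97M-V/def2-TZVP//B3LYP-D3(BJ)/def2-SVP in the gas phase was 9.6 kcal/mol too low.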